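The reactant `[H]/N=[C:8](\[N:3]=[C:9](C)C)[O:5]C` has three neighbours on C8: O5, which carries a methyl group, N3, and an unlabelled imino nitrogen that carries one hydrogen. N3 stands between C8 and C9, double-bonded to C9, and C9 carries two methyl groups. The product is drawn as `C[O:5][C:9](C)(C)[N:3]=[C:8]=N`. The bonds that change in this step: a carbon-oxygen bond forms, a carbon-oxygen bond breaks, a carbon-nitrogen single bond becomes a double bond and a carbon-nitrogen double bond becomes a single bond; the members of its class, steps that start from one molecule, drawn from a public data set and recomputed here, share this pattern. Membership goes by the changing bonds and by which of them share an atom, not by what else the molecule bears; the largest member has 9 non-hydrogen atoms. Both molecules are open chains without formal charge. One molecule reacts, and O5 with its methyl group changes carbon: C8-O5 breaks and C9-O5 forms. In the same step, C9-N3 drops to a single bond and C8-N3 rises to a double bond. N3 is the atom shared by these two bonds, and it bears no substituent beyond C8 and C9. At the saddle point the reacting atoms C8, N3, C9 and O5 form a ring of four atoms. In the product C9 is a saturated carbon with four neighbours, O5, N3 and the two methyl groups, and C8 has two neighbours, N3 and the imino nitrogen, each joined by a double bond. In this class one molecule passes through the saddle point; level, geometries and harmonic frequencies: B3LYP-D3(BJ)/def2-SVP, gas phase; both barriers count from the minimum at the reactant end of the path. The energy that vibrations keep at absolute zero, the zero-point energy, differs between starting point and saddle point: that difference is added to the electronic barrier. For this step the calculation gives 49.8 kcal/mol in electronic energy and 48.1 kcal/mol with zero-point energy: its correction is -1.7 kcal/mol. 66 steps of the class are counted: their median correction is -2.2 kcal/mol, and four of five run from -2.8 kcal/mol to -1.3 kcal/mol; this step's correction lies inside that range. An estimate for a further step of the class: its electronic barrier with 2.2 kcal/mol taken off, give or take 0.9 kcal/mol; at least four counted steps in five bear that out. Applied here the rule yields 47.6 kcal/mol, the calculation 48.1 kcal/mol; that leaves 0.5 kcal/mol, which is inside the margin.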